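`C[c:9]1oc(=O)[cH:7][cH:6][cH:1]1.CS[C:2]#[CH:4]>>CS[C:2]1=[CH:4][C@:9]2(C)OC(=O)[C@H:7]1[CH:6]=[CH:1]2`

`O=c1o[c:9](C(F)(F)F)[cH:1][cH:6][cH:7]1.CS[C:2]#[CH:4]>>CS[C:2]1=[CH:4][C@@:9]2(C(F)(F)F)OC(=O)[C@@H:7]1[CH:6]=[CH:1]2`

As drawn, from left to right, either reaction is a Diels-Alder reaction of a 2-pyrone with an alkyne.

The methyl member and the trifluoromethyl member share the same alkyne and the same pyrone ring skeleton. In the alkyne, a triple bond joins C2, which carries a methylthio group, to C4, which carries a hydrogen. The pyrone is a six-membered lactone ring that runs from C9 through the ring oxygen and the carbonyl carbon to C7, then on through C6 and C1 and back to C9. In both members two bonds form, C7-C2 and C9-C4, and no bond breaks. Within the ring, C7-C6 and C1-C9 drop to single bonds, and C6-C1 rises to a double bond. C2-C4 is drawn as a double bond in the product. The one group that is changed sits on C9: a methyl group in the methyl member and a trifluoromethyl group in the trifluoromethyl member. It therefore stands directly on a reacting atom, the ring carbon that receives the new bond C9-C4. The products are bicyclic lactones in which C9 and C7 are the bridgeheads. Three two-atom bridges join them: C4 and C2, C1 and C6, and the ring oxygen with the carbonyl carbon. The changed group remains on bridgehead C9, and the methylthio group remains on C2.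

Each structure is the one optimised at B3LYP-D3(BJ)/def2-SVP, whatever the level of its energy; the barriers are told in electronic energy, in the gas phase; the zero of both barriers is the separated molecules; which barrier is the lower is said only for gaps over 1.0 kcal/mol. For the methyl member the barrier at B3LYP-D3(BJ)/def2-SVP is 17.7 kcal/mol, for the trifluoromethyl member it is 14.4 kcal/mol, a gap of 3.3 kcal/mol with the trifluoromethyl member as the lower. At ωB97M-V/def2-TZVP, the methyl member has a barrier of 22.1 kcal/mol and the trifluoromethyl member one of 21.9 kcal/mol; at 0.2 kcal/mol apart the two are too close to call. Between B3LYP-D3(BJ)/def2-SVP and ωB97M-V/def2-TZVP the two barriers move by +4.4 kcal/mol (the methyl member) and +7.5 kcal/mol (the trifluoromethyl member): the gap (the trifluoromethyl member's barrier less the methyl member's) goes from -3.3 kcal/mol to -0.2 kcal/mol and so moves by 3.1 kcal/mol. Taking the counted pairs of the class together, 533 pairs of 315 reactions, 4.6 kcal/mol is the median size of a barrier's move and 0.6 kcal/mol that of a gap's; eight of ten gaps move by 1.4 kcal/mol or less; the order that is called at B3LYP-D3(BJ)/def2-SVP, in 344 pairs, stands at ωB97M-V/def2-TZVP in 251, is turned round in 14 and is too close to call in 79; this pair is one of those counted. For a further pair of this class, what the gap is at B3LYP-D3(BJ)/def2-SVP serves as the estimate at ωB97M-V/def2-TZVP, and 1.4 kcal/mol is what eight of ten keep within; a barrier by itself moves by 4.6 kcal/mol in the median, at least twice as far as a gap (0.6 kcal/mol); these numbers leave aside how near either level comes to the truth. Here the gap moves by 3.1 kcal/mol and so lies beyond the 1.4 kcal/mol that eight of ten keep; the pair's order, called at B3LYP-D3(BJ)/def2-SVP, comes too close to call at ωB97M-V/def2-TZVP.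

How often such an estimate holds was counted on some computed cases of the class; for further cases it may hold less often.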